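`C/[N:3]=[C:9](C)/[CH:4]=[CH:2]\O`

A: The bond to be made is C2-N3, and nothing is broken outright. Here is the starting chain with its labels: `C/[N:3]=[C:9](C)/[CH:4]=[CH:2]\O`. N3 is doubly bonded to C9, C9 is singly bonded to C4, and C4 is doubly bonded to C2, which carries the hydroxyl group.

B: And the product?

A: `C[N:3]1[C@H:2](O)[CH:4]=[C:9]1C`. N3 and C2 are the two ends of a chain of four atoms, so joining them closes a ring of four atoms. In the drawn structures C2-C4 drops to a single bond, C9-C4 rises to a double bond, and C9-N3 drops to a single bond.

B: Then N3 keeps its methyl group, C9 keeps its own, and C2 becomes a stereocentre bearing the hydroxyl group. What is still open?

A: Three things. How high is the barrier? Where on the path does the transition state lie? Do the four bonds change in one go or in separate phases?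

B: Before any figure, fix the conventions.

A: For the energies, unless something else is named, an energy here is an electronic energy at B3LYP-D3(BJ)/def2-SVP in the gas phase, and a barrier is counted from the minimum at the reactant end of the path. For the bonds, the bond orders are of Wiberg's kind, in the IAO basis.

B: Start on the reactant side. What is there to look at?

A: The gap between the two chain ends and the energy that goes with it. The calculation gives that at 28% of the stretch of the path in which the bonds change the electronic energy at B3LYP-D3(BJ)/def2-SVP in the gas phase is 41.0 kcal/mol above the minimum at the reactant end of the path, with C2-N3 at 2.21 Å (bond order 0.31).

B: Where does the top of the profile stand relative to the bond changes?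

A: By the calculation, the transition state comes at 41% of the stretch of the path in which the bonds change. As a verdict on that position, judged by how far the bond changes have come, the transition state is central.

B: And the height there?

A: The calculation gives a barrier of 42.8 kcal/mol in electronic energy above the minimum at the reactant end of the path at B3LYP-D3(BJ)/def2-SVP in the gas phase. On the same geometries the second method gives a barrier of 44.0 kcal/mol in electronic energy above the minimum at the reactant end of the path at ωB97M-V/def2-TZVP//B3LYP-D3(BJ)/def2-SVP in the gas phase.

B: Now the matter of sequence. Is there any separation among the four changes?

A: According to the calculation, along the path the bonds change in one stage.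

B: Can you pin the new bond to a mark on that stretch?

A: Yes, the calculation finds that C2-N3 is half changed at 45% of the stretch of the path in which the bonds change.

B: Then go past the top, towards the ring. What should I watch at the product end?

A: Again the distance between the two ring-closing atoms, its bond order, and the energy that remains above the open chain. The calculation gives that at 95% of the stretch of the path in which the bonds change the electronic energy at B3LYP-D3(BJ)/def2-SVP in the gas phase is 23.0 kcal/mol above the minimum at the reactant end of the path, with C2-N3 at 1.64 Å (bond order 0.84).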